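On seeing `C[Si](C)(C)/[C:9]([C:7](Cl)=[CH2:6])=[CH:5]/[CH3:3]>>C[Si](C)(C)/[C:9](=[C:7](\Cl)[CH3:6])[CH:5]=[CH2:3]`, the forecaster thought at once of a hydrogen that has to travel along a conjugated diene from one end to the other. As drawn, from left to right, this step is a [1,5]-sigmatropic hydrogen shift.

What do the structures show? In the reactant, C3 is a methyl carbon attached to C5. A double bond joins C5 to C9, a single bond joins C9 to C7, and a double bond joins C7 to the terminal methylene carbon C6. C9 carries the trimethylsilyl group and C7 carries the chlorine. The hydrogen H3 leaves C3 and lands on C6: H3-C3 breaks and H3-C6 forms. C3-C5 rises to a double bond and C9-C7 rises to a double bond, while C5-C9 drops to a single bond and C7-C6 drops to a single bond. Both substituents stand on inner carbons of the chain.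

How high should the barrier be? The forecaster reasoned that the hydrogen must cross between two distant carbons. It thought that the diene must also fold into a cyclic shape at some cost. The forecaster argued that the trimethylsilyl group on C9 would disfavour that folded shape and could add a little to the barrier. It judged that the chlorine on C7 might polarise the receiving carbon C6 and help slightly. The forecaster concluded that the barrier would stand somewhat above that of a chain without these groups.

And what should the transition state look like? The forecaster judged the product about as stable as the reactant. It reasoned that the step would be close to thermoneutral and that the transition state should therefore be central. The forecaster expected the hydrogen to sit about midway between C3 and C6, with the breaking distance marginally shorter than the forming one.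

Where does the hydrogen stand in the calculation? Two lengths give the scale: H3-C3 measuring 1.10 Å at the reactant end of the path and H3-C6 measuring 1.10 Å at the product end of the path. The optimised structure has H3-C6 measuring 1.43 Å at the transition state; the forecast of 1.44 Å for H3-C6 is 0.01 Å longer than the calculated value and counts as a hit. On the other side of the hydrogen, the calculation places H3-C3 measuring 1.43 Å; the forecast of 1.41 Å for H3-C3 is 0.02 Å shorter than the calculated value and counts as a hit. H3-C6 at the transition state, 1.43 Å, and H3-C3, 1.43 Å, are about the same.

How far have the bonds come at that point? By bond order is meant the Wiberg bond order in the IAO basis, by charge the IAO charge, at B3LYP-D3(BJ)/def2-SVP. Around the hydrogen the calculation shows H3-C6 with a bond order of 0.46 at the transition state and H3-C3 with a bond order of 0.46. The chain carries C3-C5 with a bond order of 1.38 and C9-C7 with a bond order of 1.40. Beside them stand C5-C9 with a bond order of 1.44 and C7-C6 with a bond order of 1.37. H3-C6 has covered 48% of the way to its product bond order, and H3-C3 has covered 52% of the way to its product bond order. The two forming and breaking bonds have made 50% of their change in bond order on average, which comes with a synchronicity of 0.96 at the transition state. The blind forecast that the transition state would be central holds: this is a central transition state. H3-C3 and H3-C6 are about equally far along at the transition state. The path runs in one stage.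

What does the step cost in energy? Energies are given in electronic energy at ωB97M-V/def2-TZVP//B3LYP-D3(BJ)/def2-SVP in the gas phase and a barrier is counted from the reactant at its lowest located minimum, unless something else is named. Comparing the two ends of the step, the calculation gives a reaction energy that comes to 0.4 kcal/mol between the reactant and the product, each at its lowest located minimum, in electronic energy at ωB97M-V/def2-TZVP//B3LYP-D3(BJ)/def2-SVP in the gas phase.

Does the medium around the molecule move the climb? The barrier, counted from the reactant at its lowest located minimum, moves by 0.1 kcal/mol on the way from the gas phase into the SMD (solvation model based on density) continuum model of acetonitrile, at B3LYP-D3(BJ)/def2-SVP, in electronic energy: the two values count as about the same. The same question goes to a second medium. The barrier, counted from the reactant at its lowest located minimum, moves by 0.0 kcal/mol on the way from the gas phase into the SMD (solvation model based on density) continuum model of toluene, at B3LYP-D3(BJ)/def2-SVP, in electronic energy: the two values count as about the same.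

That leaves the height of the climb itself. With the saddle point and the minima on both sides kept as optimised at B3LYP-D3(BJ)/def2-SVP, the barrier in electronic energy above the reactant at its lowest located minimum in the gas phase comes to 34.3 kcal/mol at B3LYP-D3(BJ)/def2-SVP, 36.2 kcal/mol at B3LYP-D3(BJ)/def2-TZVP, 32.6 kcal/mol at PBE0-D3(BJ)/def2-SVP, 38.7 kcal/mol at ωB97X-D/def2-TZVP and 38.9 kcal/mol at ωB97M-V/def2-TZVP. The blind forecast of 36.0 kcal/mol for the barrier in electronic energy above the reactant at its lowest located minimum at ωB97M-V/def2-TZVP//B3LYP-D3(BJ)/def2-SVP in the gas phase lies 2.9 kcal/mol under the calculated value.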